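How does `CC/[CH:6]=[N+:1](/C)[CH2-:8]` add across `CO/[CH:3]=[CH:4]/C`, and what do the different ways of joining them look like?

Let us begin with the bonds, and read them off the drawings. The carbon ends of the dipole are C6, which carries the ethyl group, and C8, the methylene end, with N1 and its methyl group between them. The alkene has C3, which bears the methoxy group, and C4, which bears a methyl group. Each end of the dipole has to form a new bond to one alkene carbon, so two carbon-carbon bonds form. Meanwhile C6-N1 drops to a single bond, and C3-C4 drops to a single bond as well. The product is one ring of five atoms.

Now look at the fork. Paths 1 and 2 make C6-C4 and C8-C3, as in `CC/[CH:6]=[N+:1](/C)[CH2-:8].CO/[CH:3]=[CH:4]/C>>CC[C@H:6]1[N:1](C)[CH2:8][C@@H:3](OC)[C@@H:4]1C`. Paths 3 and 4 make C6-C3 and C8-C4, as in `CC/[CH:6]=[N+:1](/C)[CH2-:8].CO/[CH:3]=[CH:4]/C>>CC[C@@H:6]1[N:1](C)[CH2:8][C@@H:4](C)[C@@H:3]1OC`. Within each pair the bonds are alike and the shape of the transition state tells the paths apart: path 1 is endo and path 2 exo, path 3 is endo and path 4 exo. Endo and exo go by the alkene's methyl group here, and not by its ether group. Path 1 ends at `CC[C@@H]1[C@@H](C)[C@H](OC)CN1C` and path 2 at `CC[C@H]1[C@@H](C)[C@H](OC)CN1C`, while path 3 ends at `CC[C@H]1[C@@H](OC)[C@H](C)CN1C` and path 4 at `CC[C@H]1[C@H](OC)[C@@H](C)CN1C`.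

Two questions are open. How long are the new bonds at each transition state, and how far have they come? And how high is each barrier?

We will take the paths one at a time. By bond order is meant the Wiberg bond order in the IAO basis, at B3LYP-D3(BJ)/def2-SVP. Start with the endo path making C6-C4 and C8-C3: C6-C4 at the transition state of path 1, 2.35 Å, is shorter than C8-C3, 2.53 Å. Measured by bond order, C6-C4 stands at 28% of its change in bond order at the transition state of path 1, and C8-C3 stands at 25% of its change in bond order. Now the other connection, again endo: C8-C4 at the transition state of path 3, 2.31 Å, is shorter than C6-C3, 2.62 Å. Here, C6-C3 stands at 25% of its change in bond order at the transition state of path 3, and C8-C4 stands at 30% of its change in bond order. Back to C6-C4 and C8-C3, now exo: C6-C4 at the transition state of path 2, 2.45 Å, and C8-C3, 2.44 Å, are about the same. In bond order, C6-C4 stands at 28% of its change in bond order at the transition state of path 2, and C8-C3 stands at 29% of its change in bond order. The remaining path makes C6-C3 and C8-C4, exo: C8-C4 at the transition state of path 4, 2.42 Å, is shorter than C6-C3, 2.47 Å. There, C6-C3 stands at 26% of its change in bond order at the transition state of path 4, and C8-C4 stands at 27% of its change in bond order.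

Next come the heights of these four saddle points. Energies are given in electronic energy at ωB97M-V/def2-TZVP//B3LYP-D3(BJ)/def2-SVP in the gas phase and a barrier is counted from the separated molecules, unless something else is named. In rising order of the barrier in electronic energy above the separated molecules at ωB97M-V/def2-TZVP//B3LYP-D3(BJ)/def2-SVP in the gas phase: path 4, 5.5 kcal/mol, and path 1, 5.7 kcal/mol, about the same; path 2, 7.4 kcal/mol, and path 3, 8.0 kcal/mol, about the same. Look at paths 4 and 1 directly: the barrier in electronic energy above the separated molecules at ωB97M-V/def2-TZVP//B3LYP-D3(BJ)/def2-SVP in the gas phase of path 4 and that of path 1 lie 0.2 kcal/mol apart, which counts as about the same, and path 4 and path 1 lie too close to name a winner. How do the other two stand against path 4? The barrier in electronic energy above the separated molecules at ωB97M-V/def2-TZVP//B3LYP-D3(BJ)/def2-SVP in the gas phase of path 2 lies 1.9 kcal/mol above that of path 4. The barrier in electronic energy above the separated molecules at ωB97M-V/def2-TZVP//B3LYP-D3(BJ)/def2-SVP in the gas phase of path 4 lies 2.5 kcal/mol below that of path 3.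

What can we say about the balance between the two new bonds? C6-C4 and C8-C3 are about equally far along at the transition state of path 1, and at the transition state of path 2, C8-C3 and C6-C4 are about equally far along. C8-C4 and C6-C3 are about equally far along at the transition state of path 4. As for the place on the path, the transition state is early in all four paths.

One more look, now at the far end of each path. Next comes a reaction energy of -67.1 kcal/mol in electronic energy between the separate, relaxed molecules of the two sides at ωB97M-V/def2-TZVP//B3LYP-D3(BJ)/def2-SVP in the gas phase on path 1. Beside it stands a reaction energy of -68.4 kcal/mol in electronic energy between the separate, relaxed molecules of the two sides at ωB97M-V/def2-TZVP//B3LYP-D3(BJ)/def2-SVP in the gas phase on path 2. The other connection has a reaction energy of -67.7 kcal/mol in electronic energy between the separate, relaxed molecules of the two sides at ωB97M-V/def2-TZVP//B3LYP-D3(BJ)/def2-SVP in the gas phase on path 3. Its exo partner has a reaction energy of -69.8 kcal/mol in electronic energy between the separate, relaxed molecules of the two sides at ωB97M-V/def2-TZVP//B3LYP-D3(BJ)/def2-SVP in the gas phase on path 4.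

Does the reaction energy go along with the barrier here?

Among the four paths, in two of the three pairs that differ in both, the lower barrier in electronic energy above the separated molecules at ωB97M-V/def2-TZVP//B3LYP-D3(BJ)/def2-SVP in the gas phase goes with the lower reaction energy between the separate, relaxed molecules of the two sides, in the other one with the higher: the two do not go one way together; in one further pair the barrier differs though the reaction energy does not.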